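Faced with `C1C[C@@H](C[N:6](CCC[CH2:3][Br:1])Cc2c(C)n(Nc3ccnc4c3ccc(Cl)c4)c(C)c2)[C@@H]2N(C1)CCCC2>>c1(n(Nc2ccnc3cc(Cl)ccc23)c(c(C[N+:6]2(CCC[CH2:3]2)C[C@@H]2CCCN3CCCC[C@H]23)c1)C)C.[Br-:1]`, the forecaster thought of N6 attacking C3 of its own chain and expelling bromide from the back side. The change drawn is a displacement of bromide by an amine of the same chain, which closes a ring. Two bonds change: N6-C3 forms and C3-Br1 breaks. The reactant is neutral, while the product side shows a five-membered ring with a positively charged nitrogen, plus a bromide ion.

What has to be weighed before anyone can name a barrier? The forecaster reasoned that nothing in the gas phase would ease the developing charges, so the barrier should be raised by that. It argued that the five-membered closure should be a favourable ring size. The forecaster thought a fairly basic nitrogen and an unhindered primary carbon with a good leaving group should lower the cost. It reasoned that the large framework could ease the departing bromide by electrostatic contact. Against this, the two large substituents on N6 would be expected to oppose the forming quaternary centre. The forecaster judged these factors against each other to reach one figure for the barrier.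

And what should the transition state look like? The forecaster expected a late structure, because charge separation would be paid for only once C3-Br1 was well stretched. It expected N6-C3 to be fairly short there, since the ring tether should favour a compact approach.

Each of these claims needs a number, and the height of the barrier comes before the rest. Behind both energies and geometries stands the neural network potential OrbMol v2. Barriers start from the reactant-side minimum, as gas-phase electronic energy. The reactant faces a 27.2 kcal/mol barrier. The blind guess of 22.0 kcal/mol for the barrier turned out 5.2 kcal/mol too low. The barrier rests on one initial conformer.

What of the balance across the whole step? The two sides are separated by a -3.6 kcal/mol reaction energy from start to end of the path, the products lying together as an ion pair.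

Next, how far has each bond changed at the saddle point? The Wiberg bond orders were taken from GFN2-xTB. The saddle point carries an N6-C3 bond order of 0.27 in the transition state and a C3-Br1 bond order of 0.58. By these bond orders, it lies earlier than the late structure that the forecaster expected.

Do the distances say the same for the bond that breaks? The optimised reactant has C3-Br1 of length 1.96 Å in the path's first minimum. The saddle point has C3-Br1 at 2.47 Å at the saddle point. The forecast of 2.50 Å for C3-Br1 proved 0.03 Å too long.

That leaves the bond that forms. The product has N6-C3 of length 1.51 Å in the path's last minimum, and the saddle point has N6-C3 measuring 2.16 Å at the transition state. The guess of 2.08 Å for N6-C3 proved 0.08 Å too short. The potential approximates ωB97M-V with def2-TZVPD.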